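`C/[C:4](O)=[N:6]/[C@H:9](C)[OH:8]`

The ring of four reacting atoms at the saddle point, C4, N6, C9 and O8, belongs to the reaction `C/[C:4](O)=[N:6]/[C@H:9](C)[OH:8]>>C[C:4](O)(/[N:6]=[CH:9]\C)[OH:8]`. Sorted by what happens to the bonds, this step stands with steps that start from one molecule, from a public data set, recomputed at one level, in which likewise a carbon-oxygen bond forms, a carbon-oxygen bond breaks, a carbon-nitrogen single bond becomes a double bond and a carbon-nitrogen double bond becomes a single bond. The class takes in which changing bonds share an atom and leaves out all else in a structure; in size the members go up to 9 non-hydrogen atoms. The reactant is one open-chain molecule built on a three-atom spine of C4, N6 and C9. C4 carries a methyl group and a hydroxyl group and is double-bonded to N6, with the methyl group drawn across that double bond from C9. N6 bears no hydrogen and is singly bonded to C9. C9 is a stereocentre that carries a hydrogen, a methyl group and the hydroxyl group of O8. O8 is the atom that changes partners: C9-O8 breaks and C4-O8 forms. In the same step C4-N6 drops to a single bond and C9-N6 rises to a double bond. The product has two hydroxyl groups on C4, one of them new through O8. C9 now bears one hydrogen and one methyl group, with that methyl group drawn on the same side of the new double bond as C4, and the stereocentre is gone. In this class one molecule passes through the saddle point; its barriers here are measured from the minimum at the reactant end of the path, at B3LYP-D3(BJ)/def2-SVP, gas phase, on that level's own geometries and harmonic frequencies. At absolute zero the vibrations still hold energy, the zero-point energy; its change up to the saddle point corrects the electronic barrier. This step's barrier is 62.1 kcal/mol in electronic energy and 59.8 kcal/mol with zero-point energy: a correction of -2.3 kcal/mol. The class is counted over 66 steps: their median correction is -2.2 kcal/mol, and four in five of them fall between -2.8 kcal/mol and -1.3 kcal/mol; the step told here lies inside that range. The rule to carry over: electronic barrier less 2.2 kcal/mol gives the barrier with zero-point energy, within 0.9 kcal/mol for at least four in five counted steps. Checked on this step itself: 59.9 kcal/mol from the rule, 59.8 kcal/mol from the calculation, a distance of 0.1 kcal/mol, inside the margin.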